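Question: how does the step `C[C:1](=[CH2:6])[CH2:3]N.C[N:7]=[CH2:5]>>C[N:7]([CH3:5])[CH2:6]/[C:1](C)=[CH:3]/N` run along its path, where does its transition state lie, and how high is its barrier?

Start with the drawn structures. In `C[C:1](=[CH2:6])[CH2:3]N` the carbon C1 carries a methyl group and is doubly bonded to the methylene end C6. Its other neighbour, C3, bears an amino group and the hydrogen H3. The second molecule, `C[N:7]=[CH2:5]`, has a double bond between the methylene carbon C5 and the nitrogen N7, and N7 carries a methyl group. In the product `C[N:7]([CH3:5])[CH2:6]/[C:1](C)=[CH:3]/N` the former H3 sits on C5, and N7 is joined to C6. Two bonds form, C5-H3 and C6-N7. One bond, C3-H3, breaks. C1-C3 rises to a double bond, C6-C1 drops to a single bond, and C5-N7 drops to a single bond. The reacting atoms form a ring of six atoms at the transition state.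

What would one expect from these structures alone? The forecaster reasoned that the amino group on C3 makes H3 hydride-like, since the nitrogen lone pair could stabilise a positive charge left on C3. It thought that C5 would be the electrophilic end of the second molecule. The hydrogen transfer was therefore expected to run ahead, with the cleavage at C3 expected slightly before the new bond to C5. The closure of N7 onto C6 was expected to come afterwards, so the forecaster pictured a path in two stages. The transition state should lie midway, with the hydrogen in mid-transfer. For the barrier, the forecaster argued that the amino group and the conjugated product should ease the transfer, yet it thought that two neutral partners and an alkyl-substituted nitrogen would keep the cost up.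

Now the calculation. Two conventions apply throughout: energies are given in electronic energy at B3LYP-D3(BJ)/def2-SVP in the gas phase, unless something else is named, and a barrier is counted from the complex of the two partners; bond orders are Wiberg bond orders in the IAO basis and charges are IAO charges.

Follow the path from the reactant end and look at where H3 stands between C3 and C5, and at the distance from C6 to N7: at 24% of the stretch of the path in which the bonds change the electronic energy at B3LYP-D3(BJ)/def2-SVP in the gas phase is 22.6 kcal/mol above the complex of the two partners, with C5-H3 at 1.73 Å (bond order 0.11), C6-N7 at 2.39 Å (0.10), C3-H3 at 1.12 Å (0.81).

Next comes the top of the path. The climb comes out as a barrier of 33.9 kcal/mol in electronic energy above the complex of the two partners at B3LYP-D3(BJ)/def2-SVP in the gas phase. On the same geometry a second level gives a barrier of 43.2 kcal/mol in electronic energy above the complex of the two partners at ωB97M-V/def2-TZVP//B3LYP-D3(BJ)/def2-SVP in the gas phase. Regarding the height, the blind forecast of 30.0 kcal/mol for the barrier in electronic energy above the complex of the two partners at B3LYP-D3(BJ)/def2-SVP in the gas phase came out 3.9 kcal/mol too low. As for its location, the transition state comes at 43% of the stretch of the path in which the bonds change, and the blind forecast that the transition state would be central holds: judged by how far the bond changes have come, the transition state is central.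

Do the two bonds to H3 change one after the other? The forecast that C3-H3 would change before C5-H3 along the path stays open: the calculation does not settle it. The carbon-nitrogen bond can be placed against the hydrogen transfer at the top: C5-H3 is further along than C6-N7 at the transition state, and at the transition state, C6-N7 is less advanced than C3-H3.

The course of the bond changes as a whole: the blind forecast that the path would run in two stages does not hold: along the path the bonds change in one stage.

Finally, look near the product end, where the remaining question is how close N7 has come to C6: at 98% of the stretch of the path in which the bonds change the electronic energy at B3LYP-D3(BJ)/def2-SVP in the gas phase is 3.1 kcal/mol above the complex of the two partners, with C5-H3 at 1.10 Å (bond order 0.93), C6-N7 at 1.70 Å (0.87), C3-H3 at 2.02 Å (0.03).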